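Let us take a cyclopropane today, and you start by reading what hangs on it. The reactant is `N#C[C@H]1[C@@H]([CH:4]=O)[CH2:7]1`. The three-membered ring carries a cyano group on one carbon and an aldehyde group on the neighbouring carbon. The third ring carbon is C7, a methylene that carries H7 and one further hydrogen. C4 is the carbonyl carbon of the aldehyde, and it holds H4. So C7 and C4 are separated by one ring carbon, the one that bears the aldehyde.

What does the reaction do to these atoms? Look at the products: `[H][H]` and `N#C[C@H]1[C@@H]([C:4]#[O+])[CH-:7]1`. C7-H7 breaks, C4-H4 breaks, and H4-H7 forms, so the two hydrogens leave as a molecule of dihydrogen. What remains is drawn with a negative formal charge on C7 and with C4 triply bonded to a positively charged oxygen. Count the atoms that take part at the transition state: C7, H7, H4, C4 and the ring carbon between C7 and C4. That makes a ring of five atoms.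

Three questions are open now. How high is the climb? Where on the path does the transition state lie? And how do the three changing bonds stand at the points where you stop to look?

Two conventions come in here. On the energies, barriers are counted from the minimum at the reactant end of the path; unless something else is named they are given in electronic energy, in the gas phase, at B3LYP-D3(BJ)/def2-SVP. On the bonds, by bond order is meant the Wiberg bond order in the IAO basis.

Now walk the path from the reactant end. Stop near the start of the stretch and look at the distance between the two hydrogens, and at the two bonds that hold them to carbon. The calculation places you here: 5% into the stretch of the path in which the bonds change, the electronic energy at B3LYP-D3(BJ)/def2-SVP in the gas phase stands at 77.6 kcal/mol above the minimum at the reactant end of the path; H4-H7 is 1.67 Å long (bond order 0.03), C7-H7 is 1.13 Å long (0.91), C4-H4 is 1.36 Å long (0.78).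

Does the path pause anywhere on its way? According to the calculation, the path runs in one stage.

Where is the top? The calculation finds that the transition state lies at 48% of the stretch of the path in which the bonds change. By its own measure, judged by how far the bond changes have come, the transition state is central. What about the ring carbon's bond to hydrogen and the new bond between the hydrogens at that place? There, C7-H7 and H4-H7 are about equally far along at the transition state.

Next, stop just beyond the top and look at the same three distances again, with an eye on H4-H7 in particular. In the calculation, 51% into the stretch of the path in which the bonds change, the electronic energy at B3LYP-D3(BJ)/def2-SVP in the gas phase stands at 123.7 kcal/mol above the minimum at the reactant end of the path; H4-H7 is 0.95 Å long (bond order 0.57), C7-H7 is 1.55 Å long (0.38), C4-H4 is 1.80 Å long (0.25). Set these lengths and bond orders beside those of the earlier stop and read the change for yourself.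

That leaves the height of the climb. For this loss of dihydrogen the calculation gives a 123.8 kcal/mol barrier in electronic energy above the minimum at the reactant end of the path at B3LYP-D3(BJ)/def2-SVP in the gas phase. On the same geometries, the second method gives a 129.1 kcal/mol barrier in electronic energy above the minimum at the reactant end of the path at ωB97M-V/def2-TZVP//B3LYP-D3(BJ)/def2-SVP in the gas phase.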